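`O=[C:6]=[CH:8]Br.c1csc([CH:2]=[O:3])c1>>O=[C:6]1[C@@H:8](Br)[C@@H:2](c2cccs2)[O:3]1`

`C[CH:8]=[C:6]=O.c1csc([CH:2]=[O:3])c1>>C[C@@H:8]1[C:6](=O)[O:3][C@@H:2]1c1cccs1`

Taken from left to right as drawn, the one reaction is a [2+2] cycloaddition of a ketene with a carbonyl compound to a beta-lactone and so is the other.

One swap separates the two drawings: the bromo member has a bromine atom on C8, the methyl member a methyl group. Left-hand sides first, and each holds two molecules. One is a ketene, with C8 double-bonded to C6 and C6 double-bonded to its own oxygen; C8 also bears one hydrogen and the varied group. The other is an aldehyde, a thiophene ring carrying C2, which is double-bonded to O3. The right-hand side of each member is one molecule, built on a four-membered ring of C6, C8, C2 and O3, with the carbonyl oxygen on C6 and the thiophene ring on C2. Bond changes, noted once for both members: C8-C2 forms and C6-O3 forms, two new bonds that close the ring. C8-C6 drops to a single bond, and C2-O3 drops to a single bond. The varied group sits directly on C8, one of the atoms whose bonds change, on both sides of the arrow. On the right-hand side, C8 is a ring carbon between C6 and C2.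

A difference of 1.0 kcal/mol or less is too close to call; above that, the lower reaction energy is the more negative or less positive one; what is compared throughout is the electronic reaction energy at B3LYP-D3(BJ)/def2-SVP; in the solvent model no structure is relaxed again: reactants and products stand as optimised in the gas phase; right-hand side less left-hand side, taken between the separate, relaxed molecules of the two sides: that is either member's reaction energy.

In the gas phase, -29.2 kcal/mol is computed as the reaction energy of the bromo member, -28.3 kcal/mol as that of the methyl member: too close to call, the difference being 0.9 kcal/mol.

The reaction energies in a conductor-like polarizable continuum model of toluene are -29.5 kcal/mol (the bromo member) and -28.3 kcal/mol (the methyl member); the bromo member's reaction energy is the lower of the two, by 1.2 kcal/mol.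

On paper, the methyl member's reaction forwards and the bromo member's backwards add up to an exchange, whose energy is the methyl member's reaction energy less the bromo member's.

From the gas phase to the conductor-like model of toluene, -0.3 kcal/mol is the shift of the bromo member's reaction energy and 0.0 kcal/mol that of the methyl member's; the difference between the two changes by 0.3 kcal/mol, from +0.9 kcal/mol to +1.2 kcal/mol.

In this class, where 461 pairs of 357 reactions are counted, signs aside, the median is 0.2 kcal/mol for a reaction energy's shift and 0.2 kcal/mol for a difference's change, and 0.4 kcal/mol bounds the change in eight pairs out of ten; of 393 pairs with a lower member in the gas phase, that member is still the lower in the conductor-like model of toluene in 387, the other one in none, and the call is too close in 6; this pair was itself counted.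

If the pair is a new one of this class, carry the difference in the gas phase over unchanged; eight times out of ten the difference in the conductor-like model of toluene lies within 0.4 kcal/mol of that; in 387 of the 393 ranked pairs the lower member stays the same; here the difference is no steadier than a single reaction energy, whose median shift is 0.2 kcal/mol against 0.2 kcal/mol; what is measured is the change of medium, not the error of the continuum model.

Carried over unchanged, this pair's difference would be off by 0.3 kcal/mol, within the 0.4 kcal/mol allowed; and a ranking is possible in the conductor-like model of toluene (the bromo member lower) but not in the gas phase.

How often such an estimate holds was counted on some computed cases of the class; for further cases it may hold less often.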